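Two bonds have to break in `C[c:6]1[n:1][n:2][n:3](C2CCCC2)[n:7]1>>C[C:6]#[N+:7][N-:3]C1CCCC1.[N:1]#[N:2]`: C6-N1 and N3-N2, and no new bond forms anywhere. Take the reactant atom by atom. It is a five-membered ring of one carbon and four nitrogens. C6 is the ring carbon and carries the methyl group, and N3 carries the cyclopentyl group. Going round the ring from C6, the atoms run N1, N2, N3, N7 and back to C6. N1 and N2 are neighbours, and they stand between C6 and N3. Cut C6-N1 and N3-N2, and that pair leaves the ring as dinitrogen, drawn with a triple bond between N2 and N1.

What stays behind is an open chain of three atoms, C6, N7 and N3, with the methyl group at one end and the cyclopentyl group at the other. N3 and N7 stay bonded to each other. The bond between C6 and N7 belongs to the ring in the reactant and is drawn as a triple bond in the chain. N7 carries a formal plus charge in that chain, and N3 carries a formal minus charge. A chain of this kind is a nitrile imine. The reactant is drawn with no formal charges, and each of the two products is neutral overall.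

Every bond that changes lies in the ring. The methyl group stays on C6 and the cyclopentyl group stays on N3. No hydrogen moves and no second reagent takes part: one molecule goes in and two come out. What does it cost to open this ring and release dinitrogen?

Energies are electronic, at B3LYP-D3(BJ)/def2-SVP; the barrier is counted from the minimum at the reactant end of the path; each number in a solvent rests on single points at the gas-phase geometries and is set against the gas phase; 0.5 kcal/mol or less counts as about the same. The calculation gives this loss of dinitrogen a barrier of 44.4 kcal/mol in the gas phase. For acetonitrile, the conductor-like model raises the barrier by 2.4 kcal/mol; SMD raises it by 3.4 kcal/mol. For toluene, the conductor-like model raises the barrier by 1.4 kcal/mol; SMD raises it by 2.2 kcal/mol. Acetonitrile leaves the barrier 1.0 kcal/mol above where toluene leaves it, both in the conductor-like model. By charge is meant the IAO charge. The labelled atoms are C6, N1, N2, N3 and N7, the ring atoms of the drawn reactant; at them C6-N1 and N3-N2 break, while C6-N7 and N2-N1 are the triple bonds of the drawn products. Signs aside, the labelled atoms bear 0.48 e less charge at the transition state than at the reactant end of the path. In every 100 steps computed alike whose labelled atoms bear over 0.10 e less charge, signs aside, at the transition state, acetonitrile in the conductor-like model lowers the barrier in 31, raises it in 33 and leaves it about the same in 36: this step belongs to the 33 with the higher barrier; in SMD acetonitrile raises this step's barrier.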